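`FC(F)(F)[C:7]([CH:2]=[CH2:6])=[CH2:1].O=C1C=CC(=O)[CH:5]=[C:8]1Cl`

Two new bonds have to form: C6-C8 and C1-C5. No atom pair comes apart. C2-C7 rises to a double bond. C6-C2 drops to a single bond, C7-C1 drops to a single bond, and C8-C5 drops to a single bond. C1 and C6 are the two methylene ends of `[CH2:6]=[CH:2][C:7](=[CH2:1])C(F)(F)F`. C7 carries the trifluoromethyl group. C5 and C8 are the doubly bonded ring carbons of `O=C1C=CC(=O)[C:8](Cl)=[CH:5]1`, and C8 carries the chlorine. I count the new ring in the product: C1, C7, C2, C6, C8, C5. That makes six members. At the transition state the reacting atoms form a ring of six atoms, and its shape is endo.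

The step drawn here, read from left to right, is a Diels-Alder reaction.

Now I need a height. What is the barrier of this one saddle point? Which number do I write down when several kinds of energy stand beside each other? How far does it move with the level of theory? How far with the medium? I settle my convention before anything else. What follows is electronic energy at ωB97M-V/def2-TZVP on geometries from B3LYP-D3(BJ)/def2-SVP in the gas phase wherever nothing else is named, with each barrier counted from the separated molecules.

The calculation finds a barrier of 14.3 kcal/mol in electronic energy above the separated molecules at ωB97M-V/def2-TZVP//B3LYP-D3(BJ)/def2-SVP in the gas phase. That is my starting figure. I walk through the kinds of energy one at a time.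

Zero-point energy comes in next, and I write down a barrier of 15.6 kcal/mol in electronic energy with zero-point energy above the separated molecules at ωB97M-V/def2-TZVP//B3LYP-D3(BJ)/def2-SVP in the gas phase. Enthalpy comes after it, with a barrier of 15.1 kcal/mol in enthalpy above the separated molecules at ωB97M-V/def2-TZVP//B3LYP-D3(BJ)/def2-SVP in the gas phase. For free energy I note a barrier of 29.1 kcal/mol in free energy (harmonic, 1 atm) above the separated molecules at ωB97M-V/def2-TZVP//B3LYP-D3(BJ)/def2-SVP in the gas phase.

Now the soft vibrations. In the treatment after Grimme, each vibration's entropy lies between that of a harmonic oscillator and that of a free rotor, the softer vibration sitting closer to the rotor, while zero-point energy and enthalpy stay harmonic. With that treatment I note a barrier of 30.1 kcal/mol in free energy (low modes after Grimme, 1 atm) above the separated molecules at ωB97M-V/def2-TZVP//B3LYP-D3(BJ)/def2-SVP in the gas phase.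

The standard state is next. I switch it and keep both treatments. The harmonic route brings a barrier of 27.2 kcal/mol in free energy (harmonic, 1 M) above the separated molecules at ωB97M-V/def2-TZVP//B3LYP-D3(BJ)/def2-SVP in the gas phase. The route with low modes brings a barrier of 28.2 kcal/mol in free energy (low modes after Grimme, 1 M) above the separated molecules at ωB97M-V/def2-TZVP//B3LYP-D3(BJ)/def2-SVP in the gas phase.

I go back to bare electronic energy and swap the level. Keeping the structures of the saddle point and of the minima on both sides as B3LYP-D3(BJ)/def2-SVP gave them, the barrier in electronic energy above the separated molecules in the gas phase is 6.8 kcal/mol at B3LYP-D3(BJ)/def2-SVP, 20.6 kcal/mol at B3LYP/6-31G(d), 4.7 kcal/mol at PBE0-D3(BJ)/def2-SVP and 14.3 kcal/mol at ωB97M-V/def2-TZVP.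

Now I take each one against the geometry's own level. Set against B3LYP-D3(BJ)/def2-SVP, B3LYP/6-31G(d)//B3LYP-D3(BJ)/def2-SVP raises the barrier, counted from the separated molecules, by 13.7 kcal/mol, both in electronic energy in the gas phase. Set against B3LYP-D3(BJ)/def2-SVP, PBE0-D3(BJ)/def2-SVP//B3LYP-D3(BJ)/def2-SVP lowers the barrier, counted from the separated molecules, by 2.2 kcal/mol, both in electronic energy in the gas phase.

The medium comes last. I take one solvent, with both continuum models. Going from the gas phase to a conductor-like polarizable continuum model of toluene at B3LYP-D3(BJ)/def2-SVP, in electronic energy, moves the barrier, counted from the separated molecules, by 0.7 kcal/mol, which counts as about the same. Going from the gas phase to the SMD (solvation model based on density) continuum model of toluene at B3LYP-D3(BJ)/def2-SVP, in electronic energy, moves the barrier, counted from the separated molecules, by 0.2 kcal/mol, which counts as about the same.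

Now the other solvent. Going from the gas phase to a conductor-like polarizable continuum model of acetonitrile at B3LYP-D3(BJ)/def2-SVP, in electronic energy, lowers the barrier, counted from the separated molecules, by 1.3 kcal/mol. Going from the gas phase to the SMD (solvation model based on density) continuum model of acetonitrile at B3LYP-D3(BJ)/def2-SVP, in electronic energy, lowers the barrier, counted from the separated molecules, by 1.2 kcal/mol.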